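The question is this: for the step drawn below, how high is the barrier, how long are the two breaking bonds at the transition state, and where along the path does that transition state stand?

The forecaster could see the structures and the bonds that change, and it could see no computed energy, length or bond order. The step as drawn is `CC(C)(C)O[C:3]1=[C:9](C)[CH2:8][S@:6](=O)[O:4][CH2:2]1>>CC(C)(C)O[C:3]([C:9](C)=[CH2:8])=[CH2:2].O=[S:6]=[O:4]`. The step drawn here, read from left to right, is a retro-hetero-Diels-Alder loss of sulfur dioxide from a sultine to a diene.

Start with the left side. The ring of the reactant has six atoms, joined in the order C3, C9, C8, S6, O4, C2 and back to C3. C3 bears the tert-butoxy group and is double-bonded to C9, which bears a methyl group. S6 carries one further oxygen outside the ring. Now the right side. C8-S6 and C2-O4 break, and the ring opens. C9-C3 drops to a single bond, C8-C9 and C3-C2 each rise to a double bond, and O4-S6 rises to a double bond. The carbon frame leaves as the diene `C=C(C)C(=C)OC(C)(C)C`, and the sulfur departs with both its oxygens as `O=S=O`.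

The forecaster reasoned that the carbon-sulfur bond should be the longer and weaker of the two. It expected that bond to stretch further in absolute terms. It expected the carbon-oxygen bond to stretch by a similar proportion of its resting length. The forecaster concluded that two bonds stretched in this even way should put the saddle point roughly midway along the path. It judged that such a transition state should count as central. The forecaster argued that a stabilised diene and a very stable small molecule should make good products. It expected the barrier to be comparable to those of other losses of sulfur dioxide from a sultine.

Now the calculation, beginning with the carbon-sulfur bond. The optimised structures have C8-S6 measuring 1.84 Å at the reactant end of the path and C8-S6 measuring 2.19 Å at the transition state. The forecast of 2.40 Å for C8-S6 is 0.21 Å longer than the calculated value.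

The carbon-oxygen bond comes next. Here the path shows C2-O4 measuring 1.42 Å at the reactant end of the path and C2-O4 measuring 2.00 Å at the transition state. The forecast of 2.05 Å for C2-O4 is 0.05 Å longer than the calculated value and counts as a hit. The guess that the carbon-sulfur bond would stretch further in absolute terms does not hold: C2-O4 lengthens more than C8-S6. The carbon-oxygen bond also stretches by the larger proportion of its resting length, where the forecaster expected similar proportions.

For the next question, bond orders are Wiberg bond orders in the IAO basis and charges are IAO charges, at B3LYP-D3(BJ)/def2-SVP. On the two breaking bonds, the bond order of C8-S6 at the transition state, 0.46, is larger than that of C2-O4, 0.38. In terms of progress, C8-S6 stands at 49% of its change in bond order at the transition state, and C2-O4 stands at 61% of its change in bond order. Over the pair, the two breaking bonds have made 55% of their change in bond order on average. As for the position of the saddle point, the blind forecast that the transition state would be central holds: the saddle point is central.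

The carbon frame of the ring shows C8-C9 with a bond order of 1.32 at the transition state, C3-C2 with a bond order of 1.39 and C9-C3 with a bond order of 1.35. The departing sulfur unit has O4-S6 with a bond order of 1.10. The ring oxygen bears a charge of -0.56 e on O4 at the reactant end of the path and then a charge of -0.70 e on O4 at the transition state. The sulfur bears a charge of 1.25 e on S6 at the reactant end of the path and then a charge of 1.27 e on S6 at the transition state.

One question remains, the height of the climb. Barriers are counted from the minimum at the reactant end of the path; unless something else is named they are given in electronic energy, in the gas phase, at ωB97M-V/def2-TZVP//B3LYP-D3(BJ)/def2-SVP. For this step the calculation gives a barrier in electronic energy above the minimum at the reactant end of the path at ωB97M-V/def2-TZVP//B3LYP-D3(BJ)/def2-SVP in the gas phase that comes to 23.6 kcal/mol. The blind forecast of 25.0 kcal/mol for the barrier in electronic energy above the minimum at the reactant end of the path at ωB97M-V/def2-TZVP//B3LYP-D3(BJ)/def2-SVP in the gas phase lies 1.4 kcal/mol over the calculated value and counts as a hit.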